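Trust nothing but the drawing, and start there: `CCS[C@H]1C[C@H:8]2[CH:6]=[CH:5][C@@H:7]1[C:4](=O)[O:1]2>>O=[C:4]=[O:1].CCS[C@H]1C[CH:8]=[CH:6][CH:5]=[CH:7]1`. C7 bears the carbonyl carbon C4, and its neighbour in the carbocycle is the ring carbon that carries the ethylthio group. C8 bears the ring oxygen O1, and its neighbour on that side is a methylene group. C4 and O1 are joined to each other, so an ester bridge of two atoms spans C7 and C8. On another side, C5 and C6 share the double bond, with C5 on C7 and C6 on C8. The sulfur-bearing carbon and the methylene group link C7 to C8 along the remaining side. The carbocycle of the reactant has six atoms.

As drawn, from left to right, this step is a retro-Diels-Alder loss of carbon dioxide from the bicyclic adduct of a 2-pyrone and an alkene.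

Read across the arrow, and two bonds break: C7-C4 and C8-O1. C7-C5 rises to a double bond, C6-C8 rises to a double bond, O1-C4 rises to a double bond, and C5-C6 drops to a single bond. What the drawing leaves open is how high the step climbs and how the two breaking bonds share the work. A sceptic fixes the terms before touching any number. What follows is electronic energy at B3LYP-D3(BJ)/def2-SVP in the gas phase wherever nothing else is named, with each barrier counted from the minimum at the reactant end of the path. Charges are IAO charges and bond orders are Wiberg bond orders in the IAO basis. The path itself comes next. The path runs in one stage.

Look at C7-C4 and C8-O1 on the climb: how long are they, and what energy goes with those lengths? 24% into the stretch of the path in which the bonds change, the electronic energy at B3LYP-D3(BJ)/def2-SVP in the gas phase stands at 21.0 kcal/mol above the minimum at the reactant end of the path; C7-C4 is 1.59 Å long (bond order 0.85), C8-O1 is 1.90 Å long (0.61).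

Now the bridge atoms C4 and O1: where on the way does the transition state lie? The transition state lies at 49% of the stretch of the path in which the bonds change.

And how high is that saddle point? The calculation yields a 29.0 kcal/mol barrier in electronic energy above the minimum at the reactant end of the path at B3LYP-D3(BJ)/def2-SVP in the gas phase. Beside it stands a 36.1 kcal/mol barrier in electronic energy above the minimum at the reactant end of the path at ωB97M-V/def2-TZVP//B3LYP-D3(BJ)/def2-SVP in the gas phase.

How far have the bonds come at that saddle point? Judged by how far the bond changes have come at the transition state, 52% on average (under 40% early, over 60% late), the transition state is central; the per cent of the stretch says where it lies on the way, which is another measure.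

Do C7-C4 and C8-O1 change together, or one after the other? Along the path C7-C4 lags behind C8-O1.

Which of the two stands ahead at the transition state? At the transition state, C7-C4 is less advanced than C8-O1.

And where does each reach the midpoint of its change? C8-O1 reaches half of its change at 37% of the stretch of the path in which the bonds change, and C7-C4 reaches half of its change at 58% of that stretch.

Past the saddle point, how much remains of C7-C4 and C8-O1? 98% into the stretch of the path in which the bonds change, the electronic energy at B3LYP-D3(BJ)/def2-SVP in the gas phase stands at 6.9 kcal/mol above the minimum at the reactant end of the path; C7-C4 is 2.36 Å long (bond order 0.09), C8-O1 is 2.51 Å long (0.02).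

The point at 98% of that stretch is not the path's end: its energy stands 19.7 kcal/mol above the minimum at the product end of the path. The step has a reaction energy in electronic energy between the minima at the two ends of the path at B3LYP-D3(BJ)/def2-SVP in the gas phase that comes to -12.8 kcal/mol.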